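The ethyl member: `[CH:1]#[N+:8][S-:7].CC/[CH:5]=[CH:3]/C=O>>CC[C@@H:5]1[CH:1]=[N:8][S:7][C@H:3]1C=O`. The 2-furyl member: `[CH:1]#[N+:8][S-:7].O=C/[CH:3]=[CH:5]/c1ccco1>>O=C[C@H:3]1[S:7][N:8]=[CH:1][C@@H:5]1c1ccco1`.

As drawn, from left to right, either reaction is a 1,3-dipolar cycloaddition of a nitrile sulfide to an alkene.

Same in both: one partner is the same nitrile sulfide, a three-atom chain C1, N8, S7 with a hydrogen on C1, a triple bond C1-N8, a formal plus on N8 and a formal minus on S7. The other partner in both is an alkene with C3 and C5 as its double-bond carbons and an aldehyde group on C3; C3 and C5 each carry one hydrogen. In both reactions C1-C5 forms, S7-C3 forms, and no bond breaks. C5-C3 drops to a single bond, and C1-N8 goes from triple to double as drawn. What differs is one group, on C5: an ethyl chain in the ethyl member, and in the 2-furyl member a furan ring joined through the ring carbon next to its oxygen. C5 is an atom that gains a bond, so the changed group stands directly on a reacting atom, next to C3 and its aldehyde. Each product is a neutral five-membered ring with one sulfur, one nitrogen and three carbons. Around the ring the order is C1, N8, S7, C3, C5; the aldehyde stays on C3, the ethyl or 2-furyl group stays on C5, and both of those carbons are drawn as stereocentres.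

No lower barrier is named where the two lie within 1.0 kcal/mol; for either member a barrier is the height above the separated molecules; one set of geometries, from B3LYP-D3(BJ)/def2-SVP, serves both levels; every barrier below is an electronic energy in the gas phase.

The ethyl member's barrier stands at 9.7 kcal/mol and the 2-furyl member's at 11.1 kcal/mol at B3LYP/def2-SVP: the two lie 1.4 kcal/mol apart, and the ethyl member has the lower barrier.

The barriers at B3LYP-D3(BJ)/def2-SVP are 2.4 kcal/mol for the ethyl member and 3.0 kcal/mol for the 2-furyl member: the two lie 0.6 kcal/mol apart, too close to call.

With the change of level the ethyl member's barrier moves by -7.3 kcal/mol and the 2-furyl member's by -8.1 kcal/mol: the gap (the 2-furyl member's barrier less the ethyl member's) goes from +1.4 kcal/mol to +0.6 kcal/mol and so moves by 0.8 kcal/mol.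

Among 522 counted pairs that 364 reactions of the class form, the same change of level moves a barrier by 9.3 kcal/mol in the median and a pair's gap by 0.6 kcal/mol, sizes without sign; eight of ten gaps move by 1.8 kcal/mol or less; 317 of the pairs have a gap that is called at B3LYP/def2-SVP: at B3LYP-D3(BJ)/def2-SVP the order is kept in 227 of these, turned round in 8 and too close to call in 82; this pair is one of those counted.

With a further pair of the class in view, the estimate of the gap at B3LYP-D3(BJ)/def2-SVP is the gap at B3LYP/def2-SVP, to within 1.8 kcal/mol in eight cases of ten; the barriers themselves move at least twice as far: 9.3 kcal/mol in the median against 0.6 kcal/mol; these numbers are on the change of level alone, not on how true either level is.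

The gap of this pair moves by 0.8 kcal/mol, which lies within the 1.8 kcal/mol of eight in ten; and the order that is called at B3LYP/def2-SVP cannot be called at B3LYP-D3(BJ)/def2-SVP.

How often such an estimate holds was counted on some computed cases of the class; for further cases it may hold less often.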